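Consider two reactions of one series, the trifluoromethyl member `FC(F)[C:4]#[N+:8][CH2-:1].FC(F)(F)[C:6]#[N:7]>>FC(F)[C:4]1=[N:8][CH2:1][N:7]=[C:6]1C(F)(F)F` and the propyl member `FC(F)[C:4]#[N+:8][CH2-:1].CCC[C:6]#[N:7]>>CCC[C:6]1=[N:7][CH2:1][N:8]=[C:4]1C(F)F`. Both start from the same molecule, `[CH2-:1][N+:8]#[C:4]C(F)F`. Its reacting part is a chain of three atoms: the methylene carbon C1 with a formal negative charge, the nitrogen N8 with a formal positive charge, and the carbon C4, which is joined to N8 by a triple bond and bears a carbon with two fluorine atoms. The second molecule has a cyano group, with the carbon C6 triple-bonded to the nitrogen N7: it is `[N:7]#[C:6]C(F)(F)F` in the trifluoromethyl member and `CCC[C:6]#[N:7]` in the propyl member. Two bonds form, C4-C6 and C1-N7, in the same step, and the drawing shows none that breaks. The two molecules become one ring, drawn as `FC(F)[C:4]1=[N:8][CH2:1][N:7]=[C:6]1C(F)(F)F` and `CCC[C:6]1=[N:7][CH2:1][N:8]=[C:4]1C(F)F`. This ring has five atoms, two of them nitrogen, and two carbon-nitrogen double bonds. In it the methylene carbon C1 stands between N7 and N8, and C4 is bonded directly to C6. The cyano bond C6-N7 and the bond C4-N8 are each drawn triple in the starting molecules and double in the ring.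

The other two members use the same reacting atoms: `FC(F)[C:4]#[N+:8][CH2-:1].c1coc([C:6]#[N:7])n1>>FC(F)[C:4]1=[N:8][CH2:1][N:7]=[C:6]1c1ncco1` for the oxazol-2-yl member and `FC(F)[C:4]#[N+:8][CH2-:1].Fc1cc(F)cc([C:6]#[N:7])c1>>Fc1cc(F)cc([C:6]2=[N:7][CH2:1][N:8]=[C:4]2C(F)F)c1` for the 3,5-difluorophenyl member. The series varies in one place, the group on C6. That group stands directly on an atom that takes up a new bond, and it is one bond away from the cyano nitrogen N7. At C1, N8 and C4 the drawn structures stay alike from member to member.

As drawn, the four groups fall into two pairs. In the trifluoromethyl and propyl members, C6 is bonded to a saturated carbon of an open group. That carbon bears three fluorine atoms in the trifluoromethyl group, and two hydrogens and a chain of two further carbons in the propyl group. In the oxazol-2-yl and 3,5-difluorophenyl members, C6 is bonded to a ring carbon. The oxazol-2-yl group is a five-membered ring with one oxygen and one nitrogen, and the 3,5-difluorophenyl group is a six-membered ring of carbon atoms with two fluorine atoms. In the oxazol-2-yl group the attached ring carbon lies between the oxygen and the nitrogen of the ring. In the 3,5-difluorophenyl group it has a ring carbon on each side, and each fluorine atom stands two ring bonds away from it. Fluorine atoms thus stand in the varied group of two members, one from each pair.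

Three things stay open. How high is the barrier in each member? Which other quantity changes from member to member along with that barrier? And how far have the two new bonds come at the transition state?

Throughout, energies are given in electronic energy at ωB97M-V/def2-TZVP//B3LYP-D3(BJ)/def2-SVP in the gas phase and a barrier is counted from the complex of the two partners, unless something else is named. Across the four reactions, in rising order of the barrier in electronic energy above the complex of the two partners at ωB97M-V/def2-TZVP//B3LYP-D3(BJ)/def2-SVP in the gas phase: the trifluoromethyl member, 5.8 kcal/mol; the oxazol-2-yl member, 10.3 kcal/mol; the 3,5-difluorophenyl member, 12.5 kcal/mol; the propyl member, 15.8 kcal/mol. The spread of these values is a range of 10.0 kcal/mol between the lowest and the highest value of the barrier in electronic energy above the complex of the two partners at ωB97M-V/def2-TZVP//B3LYP-D3(BJ)/def2-SVP in the gas phase in the series. Beside it stands a range of 12.3 kcal/mol between the lowest and the highest value of the barrier in electronic energy above the complex of the two partners at B3LYP-D3(BJ)/def2-SVP in the gas phase in the series.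

Now the reaction energy. Across the same four reactions, in rising order of the reaction energy in electronic energy between the minima at the two ends of the path at ωB97M-V/def2-TZVP//B3LYP-D3(BJ)/def2-SVP in the gas phase: the trifluoromethyl member, -66.6 kcal/mol; the oxazol-2-yl member, -63.3 kcal/mol; the 3,5-difluorophenyl member, -60.9 kcal/mol; the propyl member, -57.5 kcal/mol. Does the reaction energy go along with the barrier here?

Among the four members, the reaction energy between the minima at the two ends of the path rises with the barrier in electronic energy above the complex of the two partners at ωB97M-V/def2-TZVP//B3LYP-D3(BJ)/def2-SVP in the gas phase.

Now the distance between the two carbons that become bonded, one from each molecule. For this bond, in rising order of the length of C4-C6 at the transition state: the trifluoromethyl member, 2.19 Å, and the oxazol-2-yl member, 2.20 Å, about the same; the propyl member, 2.25 Å; the 3,5-difluorophenyl member, 2.32 Å. Does this distance go along with the barrier?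

Among the four members, in four of the five pairs that differ in both, the lower barrier in electronic energy above the complex of the two partners at ωB97M-V/def2-TZVP//B3LYP-D3(BJ)/def2-SVP in the gas phase goes with the shorter C4-C6 distance at the transition state, in the other one with the longer; in one further pair the barrier differs though that distance does not.

Bond orders give a further view of the two new bonds. Bond orders are Wiberg bond orders in the IAO basis, at B3LYP-D3(BJ)/def2-SVP. The transition state is early in all four members. How far has each new bond come in each member? C4-C6 stands at 24% of its change in bond order at the transition state of the trifluoromethyl member, and C1-N7 stands at 15% of its change in bond order. With the oxazol-2-yl group on C6, C4-C6 stands at 26% of its change in bond order at the transition state of the oxazol-2-yl member, and C1-N7 stands at 16% of its change in bond order. In the ring-bearing partner with two fluorine atoms, C4-C6 stands at 24% of its change in bond order at the transition state of the 3,5-difluorophenyl member, and C1-N7 stands at 21% of its change in bond order. Put as a statement on the two bonds, at the transition state of the 3,5-difluorophenyl member, C4-C6 and C1-N7 are about equally far along. For the open propyl group, C4-C6 stands at 26% of its change in bond order at the transition state of the propyl member, and C1-N7 stands at 22% of its change in bond order. Here too, C4-C6 and C1-N7 are about equally far along at the transition state of the propyl member. Does the share reached by C1-N7 go along with the barrier?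

Among the four members, in every pair that differs in both, the lower barrier in electronic energy above the complex of the two partners at ωB97M-V/def2-TZVP//B3LYP-D3(BJ)/def2-SVP in the gas phase goes with the smaller share of its change in bond order that C1-N7 has made at the transition state; in three further pairs the barrier differs though that share does not.

The last quantity is how evenly the two new bonds change. In rising order of the synchronicity at the transition state: the oxazol-2-yl member, 0.77, and the trifluoromethyl member, 0.77, about the same; the propyl member, 0.91, and the 3,5-difluorophenyl member, 0.93, about the same.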